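`CC(=O)N[c:3]1nc[cH:6][n:2][n:1]1.Fc1ccc([C:9]#[CH:8])cc1`

Let us start with the ring on the left of the board. C3 carries the acetylamino group through its nitrogen and is bonded to N1; C6 carries a hydrogen and is bonded to N2; and N1 and N2 are bonded to each other. C3 and C6 stand across the six-membered ring from one another. In the alkyne, C9 carries the fluorophenyl ring and C8 carries a hydrogen. Here is the reaction as drawn: `CC(=O)N[c:3]1nc[cH:6][n:2][n:1]1.Fc1ccc([C:9]#[CH:8])cc1>>CC(=O)N[c:3]1nc[cH:6][cH:8][c:9]1-c1ccc(F)cc1.[N:2]#[N:1]`. Reading the two sides against each other, C3-C9 forms and C6-C8 forms, while C3-N1 breaks and N2-C6 breaks. The two nitrogens leave as dinitrogen, and a new six-membered ring stays behind, with the acetylamino group and the fluorophenyl ring on neighbouring carbons.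

How high is the saddle point on this route? How does that height move as we change the kind of energy we quote? And where does the step end?

The step drawn here, read from left to right, is a Diels-Alder reaction of a triazine or pyridazine with an alkyne in which dinitrogen leaves in the same kinetic step. From the saddle point the path followed at this level leads down to the aromatic ring and dinitrogen and passes the bicyclic adduct's geometry without stopping at a minimum.

Now we need a convention: energies are given in electronic energy at ωB97M-V/def2-TZVP//B3LYP-D3(BJ)/def2-SVP in the gas phase and a barrier is counted from the separated molecules, unless something else is named. The saddle point of this step comes with a barrier of 24.2 kcal/mol at ωB97M-V/def2-TZVP//B3LYP-D3(BJ)/def2-SVP in the gas phase, in electronic energy, above the separated molecules.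

Next we bring in zero-point energy, and the calculation has a barrier of 24.9 kcal/mol at ωB97M-V/def2-TZVP//B3LYP-D3(BJ)/def2-SVP in the gas phase, in electronic energy with zero-point energy, above the separated molecules. Comparing the two kinds directly, the barrier, counted from the separated molecules, moves by 0.7 kcal/mol when electronic energy with zero-point energy takes the place of electronic energy at B3LYP-D3(BJ)/def2-SVP in the gas phase: the two values count as about the same.

Enthalpy is the next kind on the board, and here we write down a barrier of 24.4 kcal/mol at ωB97M-V/def2-TZVP//B3LYP-D3(BJ)/def2-SVP in the gas phase, in enthalpy, above the separated molecules. Set beside the bare electronic energy, the barrier, counted from the separated molecules, moves by 0.2 kcal/mol when enthalpy takes the place of electronic energy at B3LYP-D3(BJ)/def2-SVP in the gas phase: the two values count as about the same.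

Free energy comes next, with harmonic vibrations, and the same saddle point carries a barrier of 38.6 kcal/mol at ωB97M-V/def2-TZVP//B3LYP-D3(BJ)/def2-SVP in the gas phase, in free energy (harmonic, 1 atm), above the separated molecules. Looking at this comparison too, the barrier, counted from the separated molecules, rises by 14.4 kcal/mol when free energy (harmonic, 1 atm) takes the place of electronic energy at B3LYP-D3(BJ)/def2-SVP in the gas phase.

What happens when the low modes get their own treatment? The calculation arrives at a barrier of 39.3 kcal/mol at ωB97M-V/def2-TZVP//B3LYP-D3(BJ)/def2-SVP in the gas phase, in free energy (low modes after Grimme, 1 atm), above the separated molecules.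

That leaves the standard state. The standard state of a free energy for a dissolved species is the reference state in which that species stands at unit molar concentration. With harmonic vibrations, this choice gives a barrier of 36.7 kcal/mol at ωB97M-V/def2-TZVP//B3LYP-D3(BJ)/def2-SVP in the gas phase, in free energy (harmonic, 1 M), above the separated molecules. Treating the low modes as before, we reach a barrier of 37.4 kcal/mol at ωB97M-V/def2-TZVP//B3LYP-D3(BJ)/def2-SVP in the gas phase, in free energy (low modes after Grimme, 1 M), above the separated molecules.

Where does the step lead? The step ends with a reaction energy of -92.2 kcal/mol at ωB97M-V/def2-TZVP//B3LYP-D3(BJ)/def2-SVP in the gas phase, in electronic energy, between the minima at the two ends of the path. The same ends carry a reaction energy of -88.0 kcal/mol at B3LYP-D3(BJ)/def2-SVP in the gas phase, in electronic energy, between the minima at the two ends of the path.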